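In `N#CC[N:2]=[N+:9]=[N-:4]` the azide group hangs on a methylene carbon that also carries a cyano group; N2 is the substituted nitrogen, N9 the central one with the positive formal charge, and N4 the terminal one with the negative formal charge. In `[CH:3]#[C:8]COC` the triple bond runs between C8, which bears a methoxymethyl group, and C3, which bears only hydrogen. The product `COC[c:8]1[cH:3][n:2](CC#N)[n:9][n:4]1` is a five-membered ring made of three nitrogen atoms and two carbon atoms. To reach it, N2-C3 forms and N4-C8 forms, so the substituted nitrogen ends up next to the ring carbon with the hydrogen, and the methoxymethyl group sits on the carbon bonded to N4. The whole change is written as `N#CC[N:2]=[N+:9]=[N-:4].COC[C:8]#[CH:3]>>COC[c:8]1[n:4][n:9][n:2](CC#N)[cH:3]1`.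

How high does the saddle point of this ring closure lie, and how does the answer depend on the level at which the energy is evaluated? The convention comes in at this point: barriers are counted from the separated molecules; unless something else is named they are given in electronic energy, in the gas phase, at B3LYP-D3(BJ)/def2-SVP. The saddle point and the minima on both sides were optimised at this level, and every other level is a single point on those geometries. The optimisation level itself yields a barrier in electronic energy above the separated molecules at B3LYP-D3(BJ)/def2-SVP in the gas phase that comes to 12.0 kcal/mol, and the ring closure has a reaction energy in electronic energy between the separate, relaxed molecules of the two sides at B3LYP-D3(BJ)/def2-SVP in the gas phase that comes to -75.8 kcal/mol.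

What does the same method give with the other basis set? The calculation finds a barrier in electronic energy above the separated molecules at B3LYP-D3(BJ)/def2-TZVP//B3LYP-D3(BJ)/def2-SVP in the gas phase that comes to 15.6 kcal/mol, and going from B3LYP-D3(BJ)/def2-SVP to B3LYP-D3(BJ)/def2-TZVP//B3LYP-D3(BJ)/def2-SVP, in electronic energy in the gas phase, raises the barrier, counted from the separated molecules, by 3.6 kcal/mol. The reaction energy is then a reaction energy in electronic energy between the separate, relaxed molecules of the two sides at B3LYP-D3(BJ)/def2-TZVP//B3LYP-D3(BJ)/def2-SVP in the gas phase that comes to -67.5 kcal/mol.

The next level in the series has a barrier in electronic energy above the separated molecules at PBE0-D3(BJ)/def2-TZVP//B3LYP-D3(BJ)/def2-SVP in the gas phase that comes to 14.9 kcal/mol. Against the geometry's own level, going from B3LYP-D3(BJ)/def2-SVP to PBE0-D3(BJ)/def2-TZVP//B3LYP-D3(BJ)/def2-SVP, in electronic energy in the gas phase, raises the barrier, counted from the separated molecules, by 2.9 kcal/mol.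

A further single point returns a barrier in electronic energy above the separated molecules at ωB97X-D/def2-TZVP//B3LYP-D3(BJ)/def2-SVP in the gas phase that comes to 19.8 kcal/mol. Here going from B3LYP-D3(BJ)/def2-SVP to ωB97X-D/def2-TZVP//B3LYP-D3(BJ)/def2-SVP, in electronic energy in the gas phase, raises the barrier, counted from the separated molecules, by 7.8 kcal/mol.

Two levels remain, and they differ from each other in the basis set alone. With one of them the computed value is a barrier in electronic energy above the separated molecules at M06-2X/6-311+G(d,p)//B3LYP-D3(BJ)/def2-SVP in the gas phase that comes to 18.0 kcal/mol, and going from B3LYP-D3(BJ)/def2-SVP to M06-2X/6-311+G(d,p)//B3LYP-D3(BJ)/def2-SVP, in electronic energy in the gas phase, raises the barrier, counted from the separated molecules, by 6.0 kcal/mol. With the other the result is a barrier in electronic energy above the separated molecules at M06-2X/def2-TZVP//B3LYP-D3(BJ)/def2-SVP in the gas phase that comes to 20.5 kcal/mol, and going from B3LYP-D3(BJ)/def2-SVP to M06-2X/def2-TZVP//B3LYP-D3(BJ)/def2-SVP, in electronic energy in the gas phase, raises the barrier, counted from the separated molecules, by 8.5 kcal/mol.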